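`CC(C)(C)[CH:8]=[O:1].O=[NH:2]`

Look at the two structures with me. The forecaster pictured the N2-H2 bond of one molecule adding across the carbon-oxygen double bond of the other in a single event. It reasoned that a hydrogen handed across so tight a ring should be costly to move. The forecaster argued that the polarities would be poorly suited, since the hydrogen on nitrogen was thought to be only weakly hydridic. The forecaster thought that the tert-butyl group would release some electron density toward C8 and that this should add to the cost. From all this a barrier was guessed.

What about the geometry? The forecaster judged that C8-H2 should be the strongest of the new bonds and that it would stand roughly midway in its making. For O1-N2 it reasoned that the oxygen lone pair would have to wait for C8 to pyramidalize, so that this contact should still be stretched beyond its final length. The forecaster concluded that the saddle point would lie about midway along the path, because the breaking bond should be partly gone and the forming bonds partly made.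

Now the names you will need: partner A is `[NH:2]=O`, which bears N2 and H2, and partner B is `CC(C)(C)[CH:8]=[O:1]`, which bears O1 and C8. Here is the reaction with its labels: `CC(C)(C)[CH:8]=[O:1].O=[NH:2]>>CC(C)(C)[CH2:8][O:1][N:2]=O`. You can read the changes off the drawing. C8-H2 forms, O1-N2 forms, N2-H2 breaks, and C8-O1 drops to a single bond. The reacting atoms H2, C8, O1 and N2 close a ring of four atoms at the transition state.

Where does the hydrogen sit at the saddle point? The optimised structure has C8-H2 measuring 1.36 Å at the transition state, against C8-H2 measuring 1.10 Å at the product end of the path. On this length, the blind forecast of 1.35 Å for C8-H2 at the transition state came out 0.01 Å too short, which counts as a hit. The bond that H2 leaves starts with N2-H2 measuring 1.07 Å at the reactant end of the path, and the saddle point shows N2-H2 measuring 1.43 Å at the transition state.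

And the contact between the two heavy atoms? The calculation finds O1-N2 measuring 2.06 Å, and the finished nitrite has O1-N2 measuring 1.41 Å at the product end of the path. The blind forecast of 1.75 Å for O1-N2 at the transition state came out 0.31 Å too short.

How far has each bond come? A word on terms before you answer: by bond order is meant the Wiberg bond order in the IAO basis, by charge the IAO charge, at B3LYP-D3(BJ)/def2-SVP. For the hydrogen's new bond, C8-H2 has made 47% of its change in bond order at the transition state, and for its old one, N2-H2 has made 50% of its change in bond order. Between oxygen and nitrogen, O1-N2 has made 33% of its change in bond order. Over the set, on average the three forming and breaking bonds stand at 43% of their change in bond order. Along the way, along the path N2-H2 and C8-H2 change together, and the path runs in one stage. As to where the saddle point lies, the blind forecast that the transition state would be central holds: the transition state is central.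

Does charge move between the molecules? In the calculation partner A has given up 0.23 e of charge at the transition state, and partner B has taken up 0.23 e of charge at the transition state. On the hydrogen you find 0.23 e on H2 at the reactant end of the path and 0.10 e on H2 at the transition state.

That leaves the height of the climb. One convention covers it: what follows is electronic energy at ωB97M-V/def2-TZVP on geometries from B3LYP-D3(BJ)/def2-SVP in the gas phase wherever nothing else is named, with each barrier counted from the separated molecules. The computed climb is a barrier of 32.8 kcal/mol in electronic energy above the separated molecules at ωB97M-V/def2-TZVP//B3LYP-D3(BJ)/def2-SVP in the gas phase. For the energy, the blind forecast of 33.0 kcal/mol for the barrier in electronic energy above the separated molecules at ωB97M-V/def2-TZVP//B3LYP-D3(BJ)/def2-SVP in the gas phase came out 0.2 kcal/mol too high, which counts as a hit.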